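Methyl groups and a difluorophenyl ring sit on the reacting atoms of the reaction as drawn: `C[N:2]=[N+:1]=[N-:6].C[C:4]#[C:7]c1cc(F)cc(F)c1>>C[n:2]1[n:1][n:6][c:4](C)[c:7]1-c1cc(F)cc(F)c1`.

The step drawn here, read from left to right, is a 1,3-dipolar cycloaddition of an azide to an alkyne.

What does the azide bring? Methyl azide, `C[N:2]=[N+:1]=[N-:6]`, is a chain of three nitrogen atoms. N2 carries the methyl group, N1 stands in the middle with a formal positive charge, and N6 is the bare end of the chain with a formal negative charge.

What does the alkyne bring? In `C[C:4]#[C:7]c1cc(F)cc(F)c1` the triple bond joins C4 and C7. C4 bears a methyl group. C7 bears a phenyl ring with two fluorine atoms, both meta to the ring carbon attached to C7.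

Which bonds are new? Two bonds form. N2-C7 joins the methyl-bearing nitrogen to the aryl-bearing carbon, and N6-C4 joins the bare end of the azide to the methyl-bearing carbon. C7-C4, drawn triple in the alkyne, and N1-N2 and N1-N6, drawn double in the azide, stand as ring bonds on the product side.

What is new in the product? `C[c:4]1[n:6][n:1][n:2](C)[c:7]1-c1cc(F)cc(F)c1` has a five-membered ring of three adjacent nitrogen atoms and two carbon atoms, and it is drawn with no formal charge. N2 and C4 each bear a methyl group, C7 bears the aryl ring, and N1 and N6 bear no substituent.

The geometries come from B3LYP-D3(BJ)/def2-SVP; the barriers, electronic energies in the gas phase, count from the complex of the two partners. This step's barrier is 27.3 kcal/mol at M06-2X/def2-TZVP and 24.8 kcal/mol at ωB97M-V/def2-TZVP: it moves by -2.5 kcal/mol. Its class, 34 steps computed alike, has a median of -2.3 kcal/mol for that change, with eight of ten from -2.7 kcal/mol to -1.9 kcal/mol: this step lies inside that span. What carries over to a next step computed alike is the barrier at M06-2X/def2-TZVP plus the class's median, with an allowance of 0.4 kcal/mol, as an estimate of the barrier at ωB97M-V/def2-TZVP: the sum lay that near in eight of ten or more of the steps counted. This step's own barriers, 27.3 kcal/mol at M06-2X/def2-TZVP and 24.8 kcal/mol at ωB97M-V/def2-TZVP, differ by 2.5 kcal/mol; with the median added the sum reads 25.0 kcal/mol and misses by 0.2 kcal/mol: within the allowance. This step belongs to the 34 steps counted.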